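What can be read off the drawing alone? The reactant `N/[N:4]=[C:9](N)\[C:2](N)=[CH:8]\O` is an open chain of four reacting atoms: N4, C9, C2, C8. N4 carries an amino group. C9 carries an amino group, and C2 carries one as well. C8 bears a hydroxyl group and one hydrogen. In the product `N[N:4]1[C@H:8](O)[C:2](N)=[C:9]1N` the chain ends are joined, so a ring of four atoms exists where there was none. C8-N4 forms. C9-N4 drops to a single bond, C9-C2 rises to a double bond, and C2-C8 drops to a single bond.

What would one make of this without any number? The forecaster reasoned that the hydroxyl group and the neighbouring amino group would push electron density onto C8 and make it a poor partner for the nitrogen. It reasoned that the amino group on N4 would help somewhat, and that none of the groups could relieve the cost of closing so small a ring. The forecaster concluded that the product should lie above the reactant, so that the transition state should come late. The forecaster expected a smooth ascent and a short descent in one stage, since only one bond is made. For the barrier the forecaster thought of the parent closure of a diene, and it assumed that the substituents would bring the value down somewhat.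

Two conventions have to be fixed. On the energies, what follows is electronic energy at B3LYP-D3(BJ)/def2-SVP in the gas phase wherever nothing else is named, with each barrier counted from the minimum at the reactant end of the path. On the bonds, by bond order is meant the Wiberg bond order in the IAO basis.

Where do the two chain ends stand at the start of the stretch? The calculation gives a clear statement: at 3% of the stretch of the path in which the bonds change the electronic energy at B3LYP-D3(BJ)/def2-SVP in the gas phase is 35.7 kcal/mol above the minimum at the reactant end of the path, with C8-N4 at 2.52 Å (bond order 0.11).

The next thing to know is where the top lies. According to the calculation, the transition state comes at 50% of the stretch of the path in which the bonds change. For the new bond itself, C8-N4 is half changed at 49% of that stretch. On the position: the blind forecast that the transition state would be late does not hold: judged by how far the bond changes have come, the transition state is central.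

How high is that top? The calculation gives a barrier of 55.7 kcal/mol in electronic energy above the minimum at the reactant end of the path at B3LYP-D3(BJ)/def2-SVP in the gas phase. A second treatment on the same geometries gives a barrier of 53.6 kcal/mol in electronic energy above the minimum at the reactant end of the path at ωB97M-V/def2-TZVP//B3LYP-D3(BJ)/def2-SVP in the gas phase. On the height: the blind forecast of 40.0 kcal/mol for the barrier in electronic energy above the minimum at the reactant end of the path at B3LYP-D3(BJ)/def2-SVP in the gas phase came out 15.7 kcal/mol too low.

What remains to look at is the ring near the product end, in particular the distance between C8 and N4 and the energy there. The calculation finds that at 98% of the stretch of the path in which the bonds change the electronic energy at B3LYP-D3(BJ)/def2-SVP in the gas phase is 41.4 kcal/mol above the minimum at the reactant end of the path, with C8-N4 at 1.62 Å (bond order 0.83).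

Does anything interrupt the way across? On the shape of the path: the blind forecast that the path would run in one stage holds: the path has a single stage.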